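`C[C:4]1=[C:3](F)[CH2:6][N:8]=[N:7][CH2:1]1>>C[C:4]([C:3](F)=[CH2:6])=[CH2:1].[N:8]#[N:7]`

`C[C:4]1=[C:3](c2ccccc2F)[CH2:6][N:8]=[N:7][CH2:1]1>>C[C:4]([C:3](c1ccccc1F)=[CH2:6])=[CH2:1].[N:8]#[N:7]`

Taken from left to right as drawn, the one reaction is a retro-Diels-Alder loss of dinitrogen from a 3,6-dihydropyridazine to a diene and so is the other.

One group separates the two structures: the fluoro member carries a fluorine atom on C3, and the 2-fluorophenyl member carries a phenyl ring there, bonded to C3 through one ring carbon, with fluorine on the neighbouring ring carbon. The left-hand side of each reaction is one molecule, a six-membered ring with two adjacent nitrogen atoms. Its ring atoms run C1, C4, C3, C6, N8, N7, with double bonds between C3 and C4 and between N7 and N8. The right-hand side is two molecules, an open-chain diene and dinitrogen. In both members, C6-N8 breaks and C1-N7 breaks. C6-C3 rises to a double bond, C4-C1 rises to a double bond, N7-N8 rises to a triple bond, and C3-C4 drops to a single bond. The changed group stands on C3 on both sides. That carbon is itself an atom whose bonds change, and it is bonded to C6, which loses its bond to nitrogen. On the right-hand side, C3 is an inner carbon of the diene. In the 2-fluorophenyl member, the fluorine stands two carbons away from C3.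

Only the medium changes; the reaction energies stay electronic and at B3LYP-D3(BJ)/def2-SVP; two reaction energies within 1.0 kcal/mol of each other are too close to call; otherwise the more negative one is named as the lower; the four numbers rest on the structures optimised in the gas phase; for both members the reaction energy is taken between the separate, relaxed molecules of the two sides, right-hand side less left-hand side.

The fluoro member's reaction energy in the gas phase amounts to -33.4 kcal/mol, the 2-fluorophenyl member's to -28.2 kcal/mol; the two differ by 5.2 kcal/mol, with the fluoro member the lower.

For the reaction energy in a conductor-like polarizable continuum model of acetonitrile the calculation returns -30.0 kcal/mol for the fluoro member and -24.8 kcal/mol for the 2-fluorophenyl member, so that the fluoro member lies 5.2 kcal/mol lower.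

The difference, the 2-fluorophenyl member's reaction energy less the fluoro member's, is what a formal exchange would cost or give: the 2-fluorophenyl member's reaction forwards together with the fluoro member's backwards.

Between the gas phase and the conductor-like model of acetonitrile the shifts in reaction energy are +3.4 kcal/mol for the fluoro member, +3.4 kcal/mol for the 2-fluorophenyl member; the difference is +5.2 kcal/mol both times: unchanged to the tenth.

For this class the count runs over 315 pairs, which draw on 253 reactions: a pair's difference changes by a median of 0.4 kcal/mol, against 3.2 kcal/mol for a reaction energy alone, both as sizes; in eight pairs out of ten the change is 0.8 kcal/mol or less; for the 240 pairs that can be ranked in the gas phase, the ranking in the conductor-like model of acetonitrile is the same in 221, reversed in 1 and too close to call in 18; this pair is part of that count.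

Given a further pair from this class, carry the difference in the gas phase over unchanged; eight times out of ten the difference in the conductor-like model of acetonitrile lies within 0.8 kcal/mol of that; in 221 of the 240 ranked pairs the lower member stays the same; the 0.4 kcal/mol of a difference compares with 3.2 kcal/mol for a reaction energy on its own: at least double; what is measured is the change of medium, not the error of the continuum model.

The rule holds exactly here: the difference is the same to the tenth at both settings; the fluoro member stays the lower member, in the gas phase and in the conductor-like model of acetonitrile.

How often such an estimate holds was counted on some computed cases of the class; for further cases it may hold less often.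

The gas-phase reaction energies are better taken from ωB97M-V/def2-TZVP, which on the same geometries gives -38.9 kcal/mol for the fluoro member and -34.2 kcal/mol for the 2-fluorophenyl member.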